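In `CO[B:3](OC)[C@H:1]1[CH:5]=[CH:7][CH:8]=[C:4]1F>>CO[B:3](OC)[C@@H:5]1[CH:1]=[C:4](F)[CH:8]=[CH:7]1`, the bond B3-C5 has to be made and the bond B3-C1 broken: how high is the barrier of this step, where does it stand among steps of its class, and what does that say for a next step of the class?

The step drawn here, read from left to right, is a [1,5]-sigmatropic shift of a boryl group around a cyclopentadiene ring.

The reactant is a five-membered carbon ring, C1, C5, C7, C8 and C4, with C5-C7 and C8-C4 as its two double bonds. C1 is the saturated ring atom: it bears one hydrogen and the dimethoxyboryl group, joined through B3, and its ring neighbours are C5 and C4. C4 bears the fluorine, and C5, C7 and C8 bear one hydrogen each. In the product, B3 stands on C5, now the saturated ring atom with its one hydrogen. C1-C4 rises to a double bond and C7-C8 rises to a double bond, while C5-C7 drops to a single bond and C8-C4 drops to a single bond. The fluorine-bearing C4 is now a double-bond partner of C1.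

Geometries from B3LYP-D3(BJ)/def2-SVP; on them electronic energies in the gas phase, barriers from the reactant at its lowest located minimum. At B3LYP-D3(BJ)/def2-SVP this step's barrier is 14.4 kcal/mol, at ωB97M-V/def2-TZVP 14.2 kcal/mol: a move by -0.2 kcal/mol. The median move among 92 steps of its class computed alike is -0.7 kcal/mol; eight of ten of those steps lie between -2.2 kcal/mol and +0.2 kcal/mol: this step lies inside that span. The allowance is larger than the size of the class's median move, -0.7 kcal/mol, and carries more weight; take what B3LYP-D3(BJ)/def2-SVP gives for the barrier of a next step computed alike, add the class's median, and the result estimates the ωB97M-V/def2-TZVP barrier within an allowance of 1.5 kcal/mol: of the steps counted, eight of ten or more bear that out. By themselves this step's two barriers differ by 0.2 kcal/mol; the sum with the median, 13.7 kcal/mol, is 0.5 kcal/mol off, within the allowance; on this step the median added makes the miss larger, not smaller. The 92 steps counted include this step.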